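`COc1cccc(C[C:9]#[CH:7])c1.C[S:1][OH:8]`

We have the same two molecules on the board and two ways to join them. One is an alkyne: C7 stands at its end and carries one hydrogen, and C9 is tied through a methylene group to a ring with a methoxy group. The other carries a methyl group and a hydroxyl group on S1. Sulfur goes to one carbon of the triple bond and H8 goes to the other, and the fork lies in which carbon takes which atom.

We draw one branch as `COc1cccc(C[C:9]#[CH:7])c1.C[S:1][OH:8]>>COc1cccc(C/[CH:9]=[CH:7]/[S@:1](C)=[O:8])c1`. Here C7-S1 forms, C9-H8 forms and O8-H8 breaks, and this branch goes by the name sulfur at less substituted carbon. In its drawn product, C7 carries S1 and its own hydrogen, while C9 carries the former H8 and the methylene group.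

We draw the other branch as `COc1cccc(C[C:9]#[CH:7])c1.C[S:1][OH:8]>>COc1cccc(C[C:9](=[CH2:7])[S@@:1](C)=[O:8])c1`. Now C9-S1 forms, C7-H8 forms and O8-H8 breaks, and this branch goes by the name sulfur at more substituted carbon. In its drawn product, C9 carries S1 and the methylene group, and C7 carries two hydrogens, the former H8 among them. Both products have a double bond between C7 and C9, where the alkyne has a triple bond, and in both, S1 keeps its methyl group and has a doubly bonded oxygen.

That gives us three things to ask. How far has H8 travelled at each transition state? How high does each barrier stand? And what tells the two transition states apart?

We fix our terms for the progress of bonds and for charges: by bond order is meant the Wiberg bond order in the IAO basis, by charge the IAO charge, at B3LYP-D3(BJ)/def2-SVP.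

Take the branch with sulfur going to C7. H8 has to leave O8 and reach C9. Which of these two bonds has come further at the saddle point? At the transition state of the sulfur at less substituted carbon path, O8-H8 and C9-H8 are about equally far along. We put the same question to the branch where H8 heads for C7, and at the transition state of the sulfur at more substituted carbon path, O8-H8 and C7-H8 are about equally far along.

Now for the heights. Unless the sentence names something else, read every energy as electronic energy at ωB97M-V/def2-TZVP on geometries from B3LYP-D3(BJ)/def2-SVP in the gas phase and every barrier as measured from the separated molecules. In the calculation, going from the sulfur at more substituted carbon path to the sulfur at less substituted carbon path raises the barrier in electronic energy above the separated molecules at ωB97M-V/def2-TZVP//B3LYP-D3(BJ)/def2-SVP in the gas phase by 6.1 kcal/mol, from 9.4 kcal/mol to 15.5 kcal/mol. The sulfur at more substituted carbon path is favoured over the sulfur at less substituted carbon path, of the paths computed.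

What tells the two saddle points apart? We lay them side by side, and the two paths are about the same in the mean share of their change in bond order that the three forming and breaking bonds have made, the charge on O8, the charge on H8 and the synchronicity, all at the transition state. The atoms that swap roles between the branches are C7 and C9, and we write their charges on the board next to that of S1. With S1 bound for C7 and H8 for C9, the calculation has -0.22 e on C7 at the transition state of the sulfur at less substituted carbon path, -0.17 e on C9 and 0.63 e on S1. With S1 bound for C9 and H8 for C7, the computed charges are -0.02 e on C9 at the transition state of the sulfur at more substituted carbon path, -0.36 e on C7 and 0.61 e on S1.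

And the two drawn products, how do they stand in energy? The reaction energy in electronic energy between the separate, relaxed molecules of the two sides at ωB97M-V/def2-TZVP//B3LYP-D3(BJ)/def2-SVP in the gas phase on the sulfur at more substituted carbon path, -32.6 kcal/mol, and that on the sulfur at less substituted carbon path, -32.5 kcal/mol, are about the same.

One more pair of heights goes on the board: the barrier in electronic energy above the separated molecules at B3LYP-D3(BJ)/def2-SVP in the gas phase on the sulfur at more substituted carbon path, 2.9 kcal/mol, is lower than that on the sulfur at less substituted carbon path, 9.7 kcal/mol.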